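Question: how far along its path does the saddle point of this step lie, and where does that stand among the steps of its class?

The groups at the reacting atoms can be read off the structures as drawn in `[CH3:1][OH:7].COC(OC)/[CH:6]=[N:4]/C>>[CH2:1]=[O:7].COC(OC)[CH2:6][NH:4]C`. The left side holds methanol, `[CH3:1][OH:7]`, and an imine, `C/[N:4]=[CH:6]/C(OC)OC`. The right side holds formaldehyde, `[CH2:1]=[O:7]`, and a secondary amine, `C[NH:4][CH2:6]C(OC)OC`. In methanol, C1 is a methyl carbon: it bears H1, two other hydrogens and O7, and O7 bears H7 as the hydroxyl hydrogen. Only hydrogens and that one oxygen sit on C1. In the imine, C6 is the carbon of the double bond to N4. It bears one hydrogen and an acetal carbon, and that acetal carbon carries its own hydrogen and two methoxy groups. N4 bears a methyl group. The imine therefore has a methyl group on its nitrogen and a dimethyl acetal on its carbon. All four species are neutral as drawn, with no formal charge on any atom.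

As drawn, from left to right, this step is an uncatalysed transfer of two hydrogens from an alcohol to an imine.

The account of the step comes from comparing the two sides atom by atom. H1 moves from carbon to carbon: H1-C1 breaks and H1-C6 forms. H7 moves from oxygen to nitrogen: O7-H7 breaks and H7-N4 forms. Two bonds therefore form and two break, all four of them bonds to hydrogen, in the same step. The two atoms that give up a hydrogen, C1 and O7, are bonded to each other, and so are the two atoms that take one up, C6 and N4. C1-O7 rises to a double bond, which makes the methanol partner formaldehyde, with two hydrogens left on C1 and none on O7. C6-N4 drops to a single bond. C6 ends as a methylene carbon between N4 and the acetal carbon, and N4 ends bearing the former H7, the methyl group and C6. The acetal carbon, its two methoxy groups and the methyl group on N4 appear unchanged on the right side.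

Energies are electronic, at B3LYP-D3(BJ)/def2-SVP in the gas phase, counted from the complex of the two partners; how far a bond has come means the share made of its change in Wiberg bond order between the path's two ends. 31.1 kcal/mol is the barrier, +2.0 kcal/mol the reaction energy. The saddle point in numbers: H1-C6 1.52 Å (bond order 0.33), H7-N4 1.16 Å (bond order 0.58), H1-C1 1.28 Å (bond order 0.59) and O7-H7 1.34 Å (bond order 0.31). There the four forming and breaking bonds have come 49% of their way on the mean; in its class, 92 steps computed alike, the median is 51% and eight of ten lie between 49% and 56%: this step lies at the lower edge of that span, within a point of its end. Up to a reaction energy of +4.0 kcal/mol, their median, these steps make up the half with the lower reaction energies, with saddle points at a median of 50%; the other half at 54%: in this class the bonds have come less far at the saddle points of the steps with the lower reaction energies; this step is of the half with the lower reaction energies. Beside two other classes computed alike, from the most downhill on, each with its median reaction energy and the median of how far the bonds have come at its saddle points: 34 steps of the kind a 1,3-dipolar cycloaddition of a nitrile ylide to an imine: -56.4 kcal/mol, 26%; 132 steps of the kind a Chapman rearrangement: -18.7 kcal/mol, 46%; this step's own class, 92 steps: +4.0 kcal/mol, 51%. A next step of this step's class has 5 points to allow for around the class's median: eight of ten or more of its steps keep within that; less far the lower that next step's reaction energy.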